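Question: what barrier does each of two calculations give for the step `Cl[C:1]#[N+:2][N-:7]c1ccccc1.O=C(C(F)(F)F)[CH:9]=[CH2:3]>>O=C(C(F)(F)F)[C@H:9]1[C:1](Cl)=[N:2][N:7](c2ccccc2)[CH2:3]1`, and what does the gap between them say for a next step of its class?

The groups at the reacting atoms can be read off the drawing. The left-hand molecule carries a chlorine on C1, and C1 is triply bonded to N2. N2 bears a formal positive charge and is bonded to N7, which bears a formal negative charge and a phenyl group. The right-hand molecule has the double bond C9-C3. C9 bears one hydrogen and a trifluoroacetyl group, a ketone carbonyl that carries a trifluoromethyl group, and C3 is a methylene end. As drawn, from left to right, this step is a 1,3-dipolar cycloaddition of a nitrile imine to an alkene.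

The chain of C1, N2 and N7 supplies three ring atoms, and C9 and C3 supply two. Two bonds form: C1-C9 joins the chlorine-bearing carbon to the carbon with the trifluoroacetyl group, and N7-C3 joins the phenyl-bearing nitrogen to the methylene end. C9-C3 drops to a single bond. C1-N2, triple as drawn in the reactant, stands as a double bond in the product, and the formal charges on N2 and N7 are gone. The carbonyl group and the trifluoromethyl group take no part in these changes as drawn. New in the product is a five-membered ring of C1, N2, N7, C3 and C9, in which C1 bears the chlorine and the double bond to N2, and C9 is a stereocentre with the configuration as drawn.

Electronic energies in the gas phase, barriers from the complex of the two partners; both levels on geometries from B3LYP-D3(BJ)/def2-SVP. From the separated molecules this step's barrier at M06-2X/def2-TZVP reads 0.2 kcal/mol; they first bind to a complex 4.8 kcal/mol below them, and from that complex the barriers here are counted. This step's barrier is 5.0 kcal/mol at M06-2X/def2-TZVP and 3.9 kcal/mol at ωB97M-V/def2-TZVP: it moves by -1.1 kcal/mol. Eight of ten of the 285 steps of its class computed alike show a move between -1.4 kcal/mol and -0.5 kcal/mol, with a median of -1.0 kcal/mol: this step lies inside that span. A next step of this class computed alike: its barrier at M06-2X/def2-TZVP plus the class's median, give or take 0.5 kcal/mol, is what to expect at ωB97M-V/def2-TZVP: it held in eight of ten or more of these steps. For this step too the sum came within the allowance: 4.0 kcal/mol, 0.1 kcal/mol from its barrier at ωB97M-V/def2-TZVP; with nothing added the two barriers lie 1.1 kcal/mol apart; this step is itself among the 285 steps counted.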